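Look first at what is drawn. You have two open-chain trienes, `C=C/[CH:7]=[CH:4]\[CH:9]=[CH:8]/[CH2:5]c1ccc(F)cc1` and `C=C/[CH:7]=[CH:4]\[CH:9]=[CH:8]/[CH2:5]N(C)C(C)=O`, and they differ in one group, the one on C5. What sits there? In one member it is a 4-fluorophenyl ring, and in the other it is the nitrogen of an acetyl(methyl)amino group. Now find the reacting atoms. H5 moves from C5 to C7: the H5-C5 bond breaks and the H5-C7 bond forms. C5-C8 and C9-C4 each rise to a double bond, while C8-C9 and C4-C7 each drop to a single bond. The change therefore stands directly on a reacting atom, the carbon that gives up H5.

What would you predict from the structures alone? The forecaster reasoned that a lone pair on a nitrogen attached to C5 would push electron density into the forming polyene and weaken the bond to H5. It thought the amide character would dampen that lone pair somewhat and leave a good part of the help in place. The forecaster expected the fluorophenyl ring to help as well, through benzylic weakening of the bond to H5. It judged the ring a weaker donor than a nitrogen lone pair, with the fluorine pulling slightly. It expected the ring to lose something by twisting inside the helical arrangement. The forecaster concluded that the acetyl(methyl)amino member would have the lower barrier. It also guessed a size for the gap.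

The level is ωB97M-V/def2-TZVP//B3LYP-D3(BJ)/def2-SVP in the gas phase and the energies are given in electronic energy, unless something else is named; a barrier is counted from the reactant at its lowest located minimum. The blind forecast that the acetyl(methyl)amino member would have the lower barrier holds: the barrier in electronic energy above the reactant at its lowest located minimum at ωB97M-V/def2-TZVP//B3LYP-D3(BJ)/def2-SVP in the gas phase for the 4-fluorophenyl member, 39.0 kcal/mol, is higher than that for the acetyl(methyl)amino member, 37.8 kcal/mol.

How wide is the gap, then? The barrier in electronic energy above the reactant at its lowest located minimum at ωB97M-V/def2-TZVP//B3LYP-D3(BJ)/def2-SVP in the gas phase of the acetyl(methyl)amino member lies 1.2 kcal/mol below that of the 4-fluorophenyl member. As for its size, the blind forecast of 3.0 kcal/mol for the gap by which the acetyl(methyl)amino member would lie below the other, both barriers taken in electronic energy above the reactant at its lowest located minimum at ωB97M-V/def2-TZVP//B3LYP-D3(BJ)/def2-SVP in the gas phase, came out 1.8 kcal/mol too large, which counts as a hit.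

Now go to the two transition states. By bond order is meant the Wiberg bond order in the IAO basis, by charge the IAO charge, at B3LYP-D3(BJ)/def2-SVP. Which atom do you ask about? Take C5, the one that carries the group. The charge on C5 at the transition state of the acetyl(methyl)amino member, -0.10 e, is more positive than that at the transition state of the 4-fluorophenyl member, -0.20 e.

What about the two bonds to H5, and the other end of the shift? The two members are about the same in the mean share of their change in bond order that the two forming and breaking bonds have made, the charge on H5, the charge on C7 and the synchronicity, all at the transition state. And the position along the path? The transition state is central in both members.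

Where does the step end? The reaction energy in electronic energy between the separate, relaxed molecules of the two sides at ωB97M-V/def2-TZVP//B3LYP-D3(BJ)/def2-SVP in the gas phase for the 4-fluorophenyl member, 0.5 kcal/mol, is higher than that for the acetyl(methyl)amino member, -3.0 kcal/mol.

One last look at the two barriers: the barrier in electronic energy above the reactant at its lowest located minimum at B3LYP-D3(BJ)/def2-SVP in the gas phase for the 4-fluorophenyl member, 35.9 kcal/mol, and that for the acetyl(methyl)amino member, 35.3 kcal/mol, are about the same.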